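`CCC(=O)[C@@:8](C(C)C)([C:3](=[O:1])[O-:6])[N+:5](=O)[O-]`

The quaternary carbon C8 carries four groups: a carboxylate through C3, a nitro group through N5, a propanoyl group through its carbonyl carbon, and an isopropyl group. As drawn, O6 of the carboxylate bears a negative charge and N5 a positive one. The reaction is drawn as `CCC(=O)[C@@:8](C(C)C)([C:3](=[O:1])[O-:6])[N+:5](=O)[O-]>>CCC(=O)[C:8](C(C)C)=[N+:5]([O-])[O-].[C:3](=[O:1])=[O:6]`. The step drawn here, read from left to right, is a loss of carbon dioxide from a nitroacetate anion. The drawn bond that breaks is C3-C8. C8-N5 and C3-O6 rise to double bonds, the double bond from N5 to oxygen drops to a single bond, and C3 departs with O1 and O6 as carbon dioxide. The other product keeps the propanoyl and isopropyl groups on C8, and N5 there carries two oxygens with a negative charge on each. The transition state has the s-trans shape: the oxygen of the carbonyl group on C8 lies on the side of its bond to C8 away from the forming double bond C8-N5.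

The forecaster reasoned that the electron pair of the breaking bond would stay on C8 and pass into the nitro group. It reasoned that this group would turn an unfavourable carbanion formation into a strongly assisted cleavage. The forecaster expected the ketone to add a second electron sink. The forecaster thought that the loss of a strong carbon-carbon bond and of a localized carboxylate charge would oppose these effects. The forecaster expected a barrier well below what a simple carboxylate would need. The forecaster also expected a reaction downhill in electronic energy even before counting the entropy of the freed gas.

How high is the climb? Here the level is ωB97M-V/def2-TZVP//B3LYP-D3(BJ)/ma-def2-SVP (with p functions on hydrogen) in a conductor-like polarizable continuum model of water, energies are told in electronic energy and a barrier is measured from the reactant at its lowest located minimum, save where something else is named; the geometries were optimised in that medium too. The calculation gives a 10.9 kcal/mol barrier above the reactant at its lowest located minimum, in electronic energy at ωB97M-V/def2-TZVP//B3LYP-D3(BJ)/ma-def2-SVP (with p functions on hydrogen) in a conductor-like polarizable continuum model of water. The blind forecast of 21.0 kcal/mol for the barrier in electronic energy above the reactant at its lowest located minimum at ωB97M-V/def2-TZVP//B3LYP-D3(BJ)/ma-def2-SVP (with p functions on hydrogen) in a conductor-like polarizable continuum model of water came out 10.1 kcal/mol too high.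

The kinds of energy come next, one at a time. With zero-point energy the step has a 9.7 kcal/mol barrier above the reactant at its lowest located minimum, in electronic energy with zero-point energy at ωB97M-V/def2-TZVP//B3LYP-D3(BJ)/ma-def2-SVP (with p functions on hydrogen) in a conductor-like polarizable continuum model of water. Enthalpy brings a 9.7 kcal/mol barrier above the reactant at its lowest located minimum, in enthalpy at ωB97M-V/def2-TZVP//B3LYP-D3(BJ)/ma-def2-SVP (with p functions on hydrogen) in a conductor-like polarizable continuum model of water. Going from electronic energy to free energy (harmonic, 1 atm) at B3LYP-D3(BJ)/ma-def2-SVP (with p functions on hydrogen) in a conductor-like polarizable continuum model of water lowers the barrier, counted from the reactant at its lowest located minimum, by 1.4 kcal/mol. The harmonic free energy itself comes to a 9.5 kcal/mol barrier above the reactant at its lowest located minimum, in free energy (harmonic, 1 atm) at ωB97M-V/def2-TZVP//B3LYP-D3(BJ)/ma-def2-SVP (with p functions on hydrogen) in a conductor-like polarizable continuum model of water. The treatment of low modes after Grimme gives each vibration an entropy between that of a harmonic oscillator and that of a free rotor, the closer to the rotor the softer the vibration, while zero-point energy and enthalpy stay harmonic. With that treatment the step shows a 9.5 kcal/mol barrier above the reactant at its lowest located minimum, in free energy (low modes after Grimme, 1 atm) at ωB97M-V/def2-TZVP//B3LYP-D3(BJ)/ma-def2-SVP (with p functions on hydrogen) in a conductor-like polarizable continuum model of water. The molar standard state in the harmonic treatment yields a 9.5 kcal/mol barrier above the reactant at its lowest located minimum, in free energy (harmonic, 1 M) at ωB97M-V/def2-TZVP//B3LYP-D3(BJ)/ma-def2-SVP (with p functions on hydrogen) in a conductor-like polarizable continuum model of water. Its counterpart with low modes after Grimme is a 9.5 kcal/mol barrier above the reactant at its lowest located minimum, in free energy (low modes after Grimme, 1 M) at ωB97M-V/def2-TZVP//B3LYP-D3(BJ)/ma-def2-SVP (with p functions on hydrogen) in a conductor-like polarizable continuum model of water.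

The minimum at the reactant end of the path is a starting point of its own. The saddle point then has a 10.8 kcal/mol barrier above the minimum at the reactant end of the path, in electronic energy at ωB97M-V/def2-TZVP//B3LYP-D3(BJ)/ma-def2-SVP (with p functions on hydrogen) in a conductor-like polarizable continuum model of water.

Where does the step lead? The path ends with a reaction energy of -0.4 kcal/mol between the minima at the two ends of the path, in electronic energy at ωB97M-V/def2-TZVP//B3LYP-D3(BJ)/ma-def2-SVP (with p functions on hydrogen) in a conductor-like polarizable continuum model of water. The level of the geometries has a reaction energy of -3.3 kcal/mol between the minima at the two ends of the path, in electronic energy at B3LYP-D3(BJ)/ma-def2-SVP (with p functions on hydrogen) in a conductor-like polarizable continuum model of water. The separated molecules show a reaction energy of 2.5 kcal/mol between the separate, relaxed molecules of the two sides, in electronic energy at ωB97M-V/def2-TZVP//B3LYP-D3(BJ)/ma-def2-SVP (with p functions on hydrogen) in a conductor-like polarizable continuum model of water. The blind forecast of -7.0 kcal/mol for the reaction energy in electronic energy between the separate, relaxed molecules of the two sides at ωB97M-V/def2-TZVP//B3LYP-D3(BJ)/ma-def2-SVP (with p functions on hydrogen) in a conductor-like polarizable continuum model of water came out 9.5 kcal/mol too low.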